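Which bonds change in the step `CC[B:1](CC)[CH:5]1[CH:3]=[CH:8][CH:9]=[CH:4]1>>CC[B:1](CC)[CH:3]1[CH:5]=[CH:4][CH:9]=[CH:8]1`, and how does its barrier stand among the steps of its class?

B1-C3 has to form and B1-C5 has to break. As drawn, from left to right, this step is a [1,5]-sigmatropic shift of a boryl group around a cyclopentadiene ring. The molecules on the two sides of this step are the same, though atoms have changed places: the step is degenerate.

In the reactant, B1 has three bonds, all to carbon: two go to ethyl groups and the third goes to C5, and it bears no formal charge. C5 is the saturated carbon of the five-membered ring. It bears B1 and one hydrogen and is bonded to C3 and C4. The other four ring carbons each carry one hydrogen and make up the diene, with double bonds C3-C8 and C9-C4 joined by the single bond C8-C9. The receiving atom, C3, is thus a doubly bonded carbon next to C5. Across the step, C5-C4 rises to a double bond and C8-C9 rises to a double bond, while C3-C8 drops to a single bond and C9-C4 drops to a single bond. The product has C3 as its saturated ring carbon, bearing B1 and one hydrogen, and C5 now bears only its hydrogen.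

Barriers from the reactant at its lowest located minimum, in electronic energy, in the gas phase, on geometries optimised at B3LYP-D3(BJ)/def2-SVP. -0.5 kcal/mol: by so much this step's barrier moves from B3LYP-D3(BJ)/def2-SVP, 4.0 kcal/mol, to ωB97M-V/def2-TZVP, 3.5 kcal/mol. The median move among 92 steps of its class computed alike is -0.7 kcal/mol; eight of ten are found in the span from -2.2 kcal/mol to +0.2 kcal/mol: this step lies inside that span. The median move of the class, -0.7 kcal/mol, falls short of the allowance in size, so the allowance weighs more; take what B3LYP-D3(BJ)/def2-SVP gives for the barrier of a next step computed alike, add the class's median, and the result estimates the ωB97M-V/def2-TZVP barrier within an allowance of 1.5 kcal/mol: eight of ten or more of the counted steps lay inside. This step's own barriers, 4.0 kcal/mol at B3LYP-D3(BJ)/def2-SVP and 3.5 kcal/mol at ωB97M-V/def2-TZVP, differ by 0.5 kcal/mol; adding the median gives 3.3 kcal/mol and leaves 0.2 kcal/mol: within the allowance. This step does not belong to the 92 steps counted.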